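Two ring carbons and two alkene carbons are the reacting atoms in `C[c:3]1[n:4][n:5][cH:6][n:1][n:9]1.CO/[CH:10]=[CH:8]/C#N>>CO[C@H:10]1[C@:3]2(C)[N:4]=[N:5][C@@H:6]([N:1]=[N:9]2)[C@@H:8]1C#N`. In the six-membered ring of `C[c:3]1[n:4][n:5][cH:6][n:1][n:9]1`, C3 carries a methyl group and C6 a hydrogen; the neighbours of C3 are N4 and N9, and those of C6 are N5 and N1. In `CO/[CH:10]=[CH:8]/C#N`, C10 carries the methoxy group and C8 the cyano group. C3-C10 and C6-C8 are the two bonds that form, so the methyl-bearing carbon meets the methoxy-bearing carbon, and the hydrogen-bearing ring carbon meets the cyano-bearing carbon. In `CO[C@H:10]1[C@:3]2(C)[N:4]=[N:5][C@@H:6]([N:1]=[N:9]2)[C@@H:8]1C#N`, C3 and C6 are linked through three two-atom bridges: N4-N5, N9-N1 and C10-C8. C10-C8, C3-N4, C3-N9, N1-C6 and N5-C6 drop to single bonds, and N4-N5 and N9-N1 rise to double bonds.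

The step drawn here, read from left to right, is a Diels-Alder reaction of an azine with an alkene.

The saddle point of this step and the minima on both sides were optimised at B3LYP-D3(BJ)/def2-SVP, and each further level named below is a single point on those geometries. Two questions are open. How high is the barrier at each level, and how far does each value stand from the one at the level of the geometry? The level here is B3LYP-D3(BJ)/def2-SVP in the gas phase and the kind of energy electronic energy, save where another is named; a barrier is measured from the separated molecules. The step has an 18.2 kcal/mol barrier in electronic energy above the separated molecules at B3LYP-D3(BJ)/def2-SVP in the gas phase. The first single point gives a 17.6 kcal/mol barrier in electronic energy above the separated molecules at B3LYP-D3(BJ)/6-31G(d)//B3LYP-D3(BJ)/def2-SVP in the gas phase. The second yields a 28.2 kcal/mol barrier in electronic energy above the separated molecules at B3LYP/6-31G(d)//B3LYP-D3(BJ)/def2-SVP in the gas phase. The third comes out as a 14.4 kcal/mol barrier in electronic energy above the separated molecules at PBE0-D3(BJ)/def2-SVP//B3LYP-D3(BJ)/def2-SVP in the gas phase.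

How do the two sides of the step compare in energy? The step has a reaction energy in electronic energy between the separate, relaxed molecules of the two sides at B3LYP-D3(BJ)/def2-SVP in the gas phase that comes to -8.4 kcal/mol. From the first single point comes a reaction energy in electronic energy between the separate, relaxed molecules of the two sides at B3LYP-D3(BJ)/6-31G(d)//B3LYP-D3(BJ)/def2-SVP in the gas phase that comes to -9.9 kcal/mol. The second yields a reaction energy in electronic energy between the separate, relaxed molecules of the two sides at B3LYP/6-31G(d)//B3LYP-D3(BJ)/def2-SVP in the gas phase that comes to -0.4 kcal/mol. The third gives a reaction energy in electronic energy between the separate, relaxed molecules of the two sides at PBE0-D3(BJ)/def2-SVP//B3LYP-D3(BJ)/def2-SVP in the gas phase that comes to -16.9 kcal/mol.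

Now the barriers once more, each set against the level of the geometry, in the same sequence. In electronic energy in the gas phase, the change from B3LYP-D3(BJ)/def2-SVP to B3LYP-D3(BJ)/6-31G(d)//B3LYP-D3(BJ)/def2-SVP moves the barrier, counted from the separated molecules, by 0.6 kcal/mol, which counts as about the same. For the second single point, in electronic energy in the gas phase, the change from B3LYP-D3(BJ)/def2-SVP to B3LYP/6-31G(d)//B3LYP-D3(BJ)/def2-SVP raises the barrier, counted from the separated molecules, by 10.0 kcal/mol. For the third, in electronic energy in the gas phase, the change from B3LYP-D3(BJ)/def2-SVP to PBE0-D3(BJ)/def2-SVP//B3LYP-D3(BJ)/def2-SVP lowers the barrier, counted from the separated molecules, by 3.8 kcal/mol.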